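Which bonds have to be made and broken in `C[C:1]#[C:8]C.Br[B:4](Br)[Br:2]>>C/[C:1](=[C:8](\C)[Br:2])[B:4](Br)Br`? C1-B4 and C8-Br2 form, and B4-Br2 breaks.

As drawn, from left to right, this step is a haloboration of an alkyne, boron and the halogen adding to one side over four centres.

What are the two molecules? The alkyne, `C[C:1]#[C:8]C`, has C1 and C8 joined by a triple bond and a methyl group on each of them. The other molecule is boron tribromide, `Br[B:4](Br)[Br:2]`, where B4 carries three bromine atoms, Br2 among them.

What is new in the product, `C/[C:1](=[C:8](\C)[Br:2])[B:4](Br)Br`? C1-C8 is a double bond there. C1 bears a methyl group and the dibromoboryl group through B4; C8 bears a methyl group and Br2. The two methyl groups stand cis across the double bond.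

Gas phase, electronic energies, barriers from the separated molecules; the geometries come from B3LYP-D3(BJ)/def2-SVP.

At B3LYP-D3(BJ)/def2-SVP this step's barrier is 3.5 kcal/mol, at B3LYP-D3(BJ)/def2-TZVP 5.3 kcal/mol: a move by +1.8 kcal/mol. Its class, 87 steps computed alike, has a median of +4.1 kcal/mol for that change, with eight of ten from +2.8 kcal/mol to +5.2 kcal/mol: this step lies under the lower end of that span. For a next step of this class computed alike, add the class's median to its barrier at B3LYP-D3(BJ)/def2-SVP and allow 1.3 kcal/mol either way for the barrier at B3LYP-D3(BJ)/def2-TZVP: no fewer than eight of ten counted steps lay within the allowance. If nothing is added, this step's barrier at B3LYP-D3(BJ)/def2-SVP is 1.8 kcal/mol off the one at B3LYP-D3(BJ)/def2-TZVP; after the median is added the sum, 7.6 kcal/mol, stands 2.3 kcal/mol away, outside the allowance; on this step the median added makes the miss larger, not smaller. This step is itself among the 87 steps counted.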